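Bonds to make and break in `C[Si](C)(C)C[C@:5]1(C)[CH:6]=[CH:3][C:4]1=O>>C[Si](C)(C)C/[C:5](C)=[CH:6]\[CH:3]=[C:4]=O`: C4-C5 breaks, and no two atoms that were apart become joined. The reactant is a cyclobutenone, a four-membered all-carbon ring holding a ketone and one ring double bond. Going round it by label: C4 is the carbonyl carbon, bearing its oxygen; its neighbour C3 carries one hydrogen and is double-bonded to C6, which carries one hydrogen as well. C5 sits between C6 and C4 as the ring's one saturated carbon, a stereocentre with four carbon neighbours: those two ring atoms, a methyl group and a trimethylsilylmethyl group. The silicon stands one carbon away from C5, joined through the methylene and carrying three methyl groups. The product is an open-chain vinylketene. C3-C6 drops to a single bond, C4-C3 rises to a double bond and C6-C5 rises to a double bond, which leaves C4 as the ketene carbon, double-bonded to both C3 and its oxygen, and C5 as an alkene carbon.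

31 reactions that we have computed ourselves make up a card (the numbers of one class's reactions, counted together) of this reaction's class: each is, as drawn, an electrocyclic ring opening of a cyclobutenone to a vinylketene; these reactions all start from a cyclobutenone with one group or two groups at position 4 and a substituted alkyl group at position 3 or 4; the card takes, of each reaction, the path that forms the new stereogenic double bond in the (Z) form. All energies here are electronic, at ωB97M-V/def2-TZVP//B3LYP-D3(BJ)/def2-SVP in the gas phase, and a barrier is measured from the minimum at the reactant end of the path. With 30.5 kcal/mol as their median, eight of ten of the card's barriers fall between 24.9 kcal/mol and 32.5 kcal/mol. For a member left out, the estimate by the others' median lies 3.1 kcal/mol from its calculated barrier on the mean; it comes within two kcal/mol for 45% of the members. The other members' median gives this reaction 29.9 kcal/mol. This reaction's own calculation finds a barrier of 32.4 kcal/mol. The range of eight in ten of the card's barriers has this one at its upper edge, within 0.1 kcal/mol of that end. At 2.5 kcal/mol too low, the estimate's miss is smaller than the card's mean error of 3.1 kcal/mol. At the saddle point, C4-C5 spans 2.09 Å to 2.18 Å over the card's middle eight tenths, is estimated at 2.12 Å and calculated at 2.11 Å.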